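On seeing the two molecules, the forecaster thought of an oxygen atom handed over in one go. The structures are `[CH2:5]=[C:9](C)C(C)C` and `C[C:4](=[O:10])[O:8][OH:2]`, and partner A is `[CH2:5]=[C:9](C)C(C)C`, which bears C5 and C9, and partner B is `C[C:4](=[O:10])[O:8][OH:2]`, which bears O2, C4, H2, O8 and O10. As drawn, O2 is the end oxygen of the peroxy group and carries H2. The products are the three-membered cyclic ether `CC(C)[C@@:9]1(C)[CH2:5][O:2]1` and `C[C:4](=[O:8])[OH:10]`. The drawn change asks for new bonds C5-O2 and C9-O2. It also asks that O2-O8 breaks and that O2-H2 breaks, while the new bond H2-O10 forms at the carbonyl oxygen.

The forecaster reasoned that the two alkyl groups on C9 should make the double bond a better nucleophile toward O2. It reasoned that this should bring the barrier down relative to a bare alkene, though three or four alkyl groups would do more. The forecaster judged the peracid with only a methyl group on C4 to be a mild electrophile, so it expected a moderate barrier counted from the complex. For the geometry, the forecaster expected the peroxide bond to be stretched beyond a normal single bond but not yet broken. It thought that the transfer of the hydrogen would trail the transfer of the oxygen, and that H2 would still sit on O2 with only a long contact to O10. The forecaster pictured the carbon-oxygen bonds as still long and the peroxide bond as well on its way, so it guessed a central transition state.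

Now to the optimised saddle point, starting with the bond that has to give way. The peroxide bond begins with O2-O8 measuring 1.43 Å at the reactant end of the path, and the calculation finds O2-O8 measuring 1.84 Å at the transition state. On this bond, the forecast of 1.87 Å for O2-O8 was 0.03 Å too long, which counts as a hit.

The hydrogen comes next. The saddle point shows O2-H2 measuring 1.01 Å, set against O2-H2 measuring 0.99 Å at the reactant end of the path. On the other side of H2 the structure has H2-O10 measuring 1.63 Å at the transition state. The forecast of 1.70 Å for H2-O10 was 0.07 Å too long, which counts as a hit.

At the alkene end, C5-O2 at the transition state, 2.04 Å, is shorter than C9-O2, 2.17 Å. In the finished ring the computed values are C5-O2 measuring 1.43 Å at the product end of the path and C9-O2 measuring 1.45 Å.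

What does all this cost? One convention is needed for that: unless something else is named, an energy here is a free energy (low modes after Grimme, 1 atm) at B3LYP-D3(BJ)/def2-TZVP on geometries from B3LYP-D3(BJ)/def2-SVP in the gas phase, and a barrier is counted from the complex of the two partners. Pulling the two molecules into shape takes 1.4 kcal/mol of electronic energy to distort partner A into its transition-state shape at B3LYP-D3(BJ)/def2-SVP in the gas phase. For the peracid it takes 26.8 kcal/mol of electronic energy to distort partner B into its transition-state shape at B3LYP-D3(BJ)/def2-SVP in the gas phase. Against these stands an electronic interaction energy of -19.1 kcal/mol between the two distorted partners at the transition state at B3LYP-D3(BJ)/def2-SVP in the gas phase. The climb itself comes out as a barrier in free energy (low modes after Grimme, 1 atm) above the complex of the two partners at B3LYP-D3(BJ)/def2-TZVP//B3LYP-D3(BJ)/def2-SVP in the gas phase that comes to 15.4 kcal/mol. As for that height, the blind forecast of 18.0 kcal/mol for the barrier in free energy (low modes after Grimme, 1 atm) above the complex of the two partners at B3LYP-D3(BJ)/def2-TZVP//B3LYP-D3(BJ)/def2-SVP in the gas phase was 2.6 kcal/mol too high. Beyond the saddle point the calculation gives a reaction energy of -49.5 kcal/mol in free energy (low modes after Grimme, 1 atm) between the minima at the two ends of the path at B3LYP-D3(BJ)/def2-TZVP//B3LYP-D3(BJ)/def2-SVP in the gas phase.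

How far have the bonds come at the top? A word on the measure: charges are IAO charges and bond orders are Wiberg bond orders in the IAO basis, at B3LYP-D3(BJ)/def2-SVP. For the peroxide bond, O2-O8 has covered 47% of the way to its product bond order at the transition state. For the two bonds to carbon, C5-O2 has covered 36% of the way to its product bond order, and C9-O2 has covered 26% of the way to its product bond order. For the hydrogen, H2-O10 has covered 15% of the way to its product bond order, and O2-H2 has covered 9% of the way to its product bond order. Over the whole set, on average the several forming and breaking bonds stand at 26% of their change in bond order. Electron density has moved as well: partner A has given up 0.35 e of charge at the transition state. That leaves the place of the saddle point on the path: the blind forecast that the transition state would be central does not hold: this is an early transition state.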